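`[CH:2]#[N+:8][CH2-:1].COCC[C:3]#[CH:6]>>COCC[C:3]1=[CH:6][CH2:1][N:8]=[CH:2]1`

`c1ccc([C:2]#[N+:8][CH2-:1])cc1.COCC[C:3]#[CH:6]>>COCC[C:3]1=[CH:6][CH2:1][N:8]=[C:2]1c1ccccc1`

The two reactions shown share their class: either one, taken from left to right as drawn, is a 1,3-dipolar cycloaddition of a nitrile ylide to an alkyne.

Same in both the hydrogen member and the phenyl member: the alkyne on the left-hand side, where C3 carries the methoxyethyl chain and C6 carries a hydrogen, and the ylide skeleton, with C2 triply bonded to N8 and N8 singly bonded to the methylene end C1. On that left-hand side, N8 has a formal plus charge and C1 a formal minus charge. Each left-hand side is two separate molecules; each right-hand side is one neutral molecule with no formal charges. That molecule contains a five-membered ring. Going round it: C2, C3, C6, C1, N8, then back to C2.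

For both members, C2-C3 forms and C1-C6 forms, and these two new bonds join the two molecules. C3-C6 drops to a double bond. The carbon-nitrogen triple bond at C2 appears as a double bond on the right-hand side.

The one changed group sits on C2. In the hydrogen member, C2 carries a hydrogen; in the phenyl member, it carries a phenyl ring through a carbon-carbon single bond. The group has this place on both sides of each reaction: on the left-hand side at the ylide's carbon end, on the right-hand side on a ring atom. It therefore stands directly on an atom whose bonds change, the atom that gains the new bond to C3.

A difference of 1.0 kcal/mol or less is too close to call; above that, the lower reaction energy is the more negative or less positive one; one definition serves both members: right-hand side less left-hand side, taken between the separate, relaxed molecules of the two sides; only the medium changes; the reaction energies stay electronic and at B3LYP-D3(BJ)/def2-SVP; structures are not part of the comparison: reactants and products are the gas-phase ones in both media.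

In the gas phase, -92.8 kcal/mol is computed as the reaction energy of the hydrogen member, -90.9 kcal/mol as that of the phenyl member; the difference comes to 1.9 kcal/mol, and the lower value belongs to the hydrogen member.

In a conductor-like polarizable continuum model of acetonitrile the hydrogen member shows a reaction energy of -91.5 kcal/mol, the phenyl member one of -89.9 kcal/mol, so that the hydrogen member lies 1.6 kcal/mol lower.

The difference, the phenyl member's reaction energy less the hydrogen member's, is itself a reaction energy: that of a formal exchange, the phenyl member's reaction run forwards and the hydrogen member's run backwards.

From the gas phase to the conductor-like model of acetonitrile, +1.3 kcal/mol is the shift of the hydrogen member's reaction energy and +1.0 kcal/mol that of the phenyl member's: the difference goes from +1.9 kcal/mol to +1.6 kcal/mol, a change of 0.3 kcal/mol.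

In this class, where 175 pairs of 187 reactions are counted, one reaction energy shifts by 1.0 kcal/mol and a pair's difference by 0.3 kcal/mol (median sizes); in eight pairs out of ten the difference changes by 0.6 kcal/mol at most; 99 pairs can be ranked in the gas phase, and in the conductor-like model of acetonitrile the ranking is unchanged in 87, reversed in none and lost, as too close, in 12; this pair is part of that count.

Looking ahead to the next pair of this class, the difference in the gas phase is kept as the estimate in the conductor-like model of acetonitrile, with 0.6 kcal/mol either way covering eight cases out of ten; the ranking is kept in 87 of 99 ranked pairs; the 0.3 kcal/mol of a difference compares with 1.0 kcal/mol for a reaction energy on its own: at least double; the 0.6 kcal/mol reflects how the differences scatter, not how accurate the continuum model is.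

For this pair the rule is off by 0.3 kcal/mol, a miss within the 0.6 kcal/mol that covers eight pairs in ten; the hydrogen member stays the lower member, in the gas phase and in the conductor-like model of acetonitrile.

How often such an estimate holds was counted on some computed cases of the class; for further cases it may hold less often.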